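`C[C:1]([O:5][CH2:9][C:3](c1ccccc1)=[CH2:8])=[S:4]`

S4-C8 has to be made and O5-C9 has to be broken in `C[C:1]([O:5][CH2:9][C:3](c1ccccc1)=[CH2:8])=[S:4]>>C[C:1](=[O:5])[S:4][CH2:8][C:3](c1ccccc1)=[CH2:9]`. The step drawn here, read from left to right, is a [3,3] rearrangement of an O-allylic thiono compound to the S-allylic thiolo compound, drawn as one step.

What is the molecule on the left? It is `[CH2:8]=[C:3]([CH2:9][O:5][C:1](C)=[S:4])c1ccccc1`. C1 has a double bond to S4 and a single bond to O5. O5 is bonded to the methylene carbon C9, and C9 is bonded to C3, which has a double bond to the terminal methylene carbon C8.

What is the molecule on the right? It is `[CH2:9]=[C:3]([CH2:8][S:4][C:1](C)=[O:5])c1ccccc1`, an isomer of the reactant. Its sulfur atom S4 is bonded to C1 and C8, and its oxygen atom O5 is bonded to C1 alone. C9 is now the terminal methylene carbon.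

Which other bonds change as drawn? C1-O5 rises to a double bond, and S4-C1 drops to a single bond. C9-C3 rises to a double bond, and C3-C8 drops to a single bond.

What else sits at the reacting atoms? C1 carries a methyl group, C3 carries a phenyl group, and C8 and C9 carry two hydrogens each.

The geometries are those optimised in the gas phase, and a solvent model enters by single-point energies on them; all barriers rest on electronic energies from B3LYP-D3(BJ)/def2-SVP; as its zero a barrier has the reactant at its lowest located minimum.

For this step a barrier of 29.6 kcal/mol in the gas phase stands beside one of 27.1 kcal/mol in a conductor-like polarizable continuum model of acetonitrile, and the shift is -2.5 kcal/mol.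

With 367 steps of this class counted, the median of the shifts is -1.6 kcal/mol, and -2.5 kcal/mol to -0.5 kcal/mol is the span of eight in ten; this step belongs to those counted and lies at the lower edge of that span.

For a further step that belongs to this class, the estimate of the barrier in the conductor-like model of acetonitrile is the value in the gas phase less 1.6 kcal/mol, plus or minus 1.1 kcal/mol, the span's greatest distance from the median; the margin is on the shift alone, not on how true the continuum model is; the margin of this class is larger than half of its median shift (1.1 kcal/mol against 1.6 kcal/mol): in eight of ten counted steps the barrier shifts the same way, by -2.5 kcal/mol at one end and -0.5 kcal/mol at the other.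

Taking this step as the case, 29.6 kcal/mol less 1.6 kcal/mol is 28.0 kcal/mol; the calculation in the conductor-like model of acetonitrile gives 27.1 kcal/mol; the gap, 0.9 kcal/mol, lies inside the margin; the barrier in the gas phase, left as it is, lies 2.5 kcal/mol from the value computed in the conductor-like model of acetonitrile. The transition state computed for this step is a chair.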